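`CC[C:8]1=[CH:6][CH:2]=[CH:9]C1.O=[N+]([O-])[CH:4]=[CH2:7]`

The forecaster thought at once of a cycloaddition that would make both new bonds in a single event. I retell its reasoning before I look at anything else. The forecaster reasoned that the nitro group would pull electron density out of its double bond. It reasoned that C7 would therefore be the electrophilic carbon. The ring with its ethyl group was thought to be the electron-rich side. From that the forecaster expected unequal progress in the two new bonds. It expected C8-C7 to be the shorter contact, and it expected C9-C4 to stay long. The forecaster argued that the nitro-bearing carbon would have to give up its conjugation. It also thought that the ethyl group on C8 would push C8-C7 out somewhat. For the barrier, the forecaster pictured an activated alkene meeting a reactive diene. It expected some added cost from the carbon that would become quaternary, and it expected a further price for bringing two molecules into one. The forecaster concluded that the transition state should come early.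

Now I go through the structures myself. I name the players: partner A is `CC[C:8]1=[CH:6][CH:2]=[CH:9]C1`, which bears C2, C6, C8 and C9, and partner B is `[CH2:7]=[CH:4][N+](=O)[O-]`, which bears C4 and C7. The whole change is `CC[C:8]1=[CH:6][CH:2]=[CH:9]C1.O=[N+]([O-])[CH:4]=[CH2:7]>>CC[C@:8]12C[C@H:9]([CH:2]=[CH:6]1)[C@@H:4]([N+](=O)[O-])[CH2:7]2`. I read the bonds off the drawing. C8-C7 forms. C9-C4 forms. C8-C6 drops to a single bond. C2-C9 drops to a single bond. C6-C2 rises to a double bond. C7-C4 drops to a single bond. The reacting atoms form a ring of six atoms at the saddle point, and the approach is exo. C8 carries the ethyl group. C4 carries the nitro group.

How long are the new contacts at the saddle point? I take them one at a time. The optimised structure has C8-C7 at 2.12 Å at the transition state. On this length, the forecast of 2.20 Å for C8-C7 came out 0.08 Å too long, which counts as a hit. The other contact comes next, and here I find C9-C4 at 2.35 Å. The forecast of 2.65 Å for C9-C4 came out 0.30 Å too long. I set the two side by side: C8-C7 at the transition state, 2.12 Å, is shorter than C9-C4, 2.35 Å.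

How far has the bonding come? I need a convention for that: the bond orders are of Wiberg's kind, in the IAO basis and the charges are IAO charges, at B3LYP-D3(BJ)/def2-SVP. In the calculation, C8-C7 has made 44% of its change in bond order at the transition state, and C9-C4 has made 30% of its change in bond order. Over both bonds, the two forming bonds have made 37% of their change in bond order on average. As to where the saddle point lies on the path, the blind forecast that the transition state would be early holds: the transition state is early. I also note the charge flow: partner A has given up 0.20 e of charge at the transition state.

What does it cost to get there? I fix the convention before any energy: what follows is free energy (low modes after Grimme, 1 atm) at ωB97M-V/def2-TZVP on geometries from B3LYP-D3(BJ)/def2-SVP in the gas phase wherever nothing else is named, with each barrier counted from the separated molecules. I begin with the split into parts, where the 16.8 kcal/mol of electronic energy to distort partner A, the 10.6 kcal/mol of electronic energy to distort partner B and the electronic interaction energy of -22.6 kcal/mol between them add up to the barrier of 4.8 kcal/mol in electronic energy above the separated molecules at B3LYP-D3(BJ)/def2-SVP in the gas phase. The number I was after is the free energy. The computed climb comes out as a barrier of 27.3 kcal/mol in free energy (low modes after Grimme, 1 atm) above the separated molecules at ωB97M-V/def2-TZVP//B3LYP-D3(BJ)/def2-SVP in the gas phase. For this quantity, the blind forecast of 23.5 kcal/mol for the barrier in free energy (low modes after Grimme, 1 atm) above the separated molecules at ωB97M-V/def2-TZVP//B3LYP-D3(BJ)/def2-SVP in the gas phase came out 3.8 kcal/mol too low.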